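The reactant, `C[C@H:8]1[O:7][C:2](=O)[CH2:9][CH:4]=[C:5]1F`, is a six-membered ring of five carbons and one oxygen. C8 carries a methyl group and is the one stereocentre as drawn; it is bonded to the ring oxygen O7 and to C5, which carries the fluorine. C5 is joined by the ring's carbon-carbon double bond to C4, which bears one hydrogen. O7 leads on to C2, the carbonyl carbon, so O7, C2 and the carbonyl oxygen make up an ester group within the ring. C9 is a methylene group that closes the ring between C2 and C4. The reaction as drawn is `C[C@H:8]1[O:7][C:2](=O)[CH2:9][CH:4]=[C:5]1F>>C/[CH:8]=[C:5](\F)[CH:4]=[CH2:9].O=[C:2]=[O:7]`.

Comparing the two sides, C2 leaves with both of its oxygens as carbon dioxide, and the four carbons C9, C4, C5 and C8 remain as an open chain, the diene. Two bonds must break for that to happen: C9-C2 at the carbonyl carbon, and C8-O7 at the ester oxygen on the other side of the ring. O7-C2 rises to a double bond, so the ester oxygen and the carbonyl oxygen end up equivalent in carbon dioxide. Within the four-carbon chain, C9-C4 rises to a double bond and C5-C8 rises to a double bond, while C4-C5 drops to a single bond. The fluorine stays on C5 and the methyl group on C8, so both end up on the same new double bond, and the stereocentre at C8 is gone. No bond appears between atoms that are unbonded in the reactant: the whole change consists of two breaks and four changes of bond order, and each ring atom has a share in them. The drawings give the two ends of the path and leave its height open. How high is the saddle point between them?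

Each number in a solvent rests on single points at the gas-phase geometries, in electronic energy at B3LYP-D3(BJ)/def2-SVP, and is set against the gas phase; the barrier is counted from the minimum at the reactant end of the path; up to 0.5 kcal/mol counts as about the same. For the loss of carbon dioxide from this ring, the calculation finds a barrier of 37.8 kcal/mol in the gas phase. With the conductor-like model, acetonitrile lowers the barrier by 3.1 kcal/mol; toluene lowers it by 1.6 kcal/mol. With SMD, acetonitrile lowers the barrier by 2.6 kcal/mol; toluene lowers it by 1.1 kcal/mol. For each solvent the two continuum models, the conductor-like one and SMD, give barriers within 0.5 kcal/mol of each other. Charges are IAO charges. The labelled atoms are the ring atoms of the reactant as drawn, C2, C4, C5, C8, C9 and O7, and the bonds that change at them are C9-C2 and C8-O7, which break, C9-C4, C5-C8 and O7-C2, which rise to double bonds, and C4-C5, which drops to a single bond. The labelled atoms bear about as much charge, whatever its sign, at the transition state as at the reactant end of the path. Of every 100 steps computed alike whose labelled atoms bear about as much charge, signs aside, at the transition state, acetonitrile in the conductor-like model lowers the barrier in 48, leaves it about the same in 35 and raises it in 17: this step is one of the 48 with the lower barrier; in SMD acetonitrile lowers this step's barrier.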